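`COC(=O)[C:3]1=[C:5](c2ccccc2)[CH2:9][C:2](=[O:8])[CH2:7]1`

In the reactant, a methyl ester group sits on C3 and a phenyl group on C5, the two carbons joined by the ring double bond, while the ketone carbon C2, double-bonded to O8, stands between two methylene groups, C7 and C9. The step as drawn is `COC(=O)[C:3]1=[C:5](c2ccccc2)[CH2:9][C:2](=[O:8])[CH2:7]1>>COC(=O)[C:3]([C:5](c1ccccc1)=[CH2:9])=[CH2:7].[C-:2]#[O+:8]`. As drawn, from left to right, this step is a cheletropic loss of carbon monoxide from a cyclic ketone to a diene. The reactant `COC(=O)[C:3]1=[C:5](c2ccccc2)[CH2:9][C:2](=[O:8])[CH2:7]1` is a five-membered ring of the atoms C3, C5, C9, C2 and C7, with one carbon-carbon double bond and one ketone group in it. C7 is bonded to C3, the carbon that bears the ester, and C9 is bonded to C5, the carbon that bears the phenyl group. C2 bears no hydrogen, and neither do C3 and C5; each methylene carbon bears two. In the step, C9-C2 breaks and C7-C2 breaks. Both of these bonds end at the same carbon, so C2 leaves the ring and takes O8 with it as `[C-:2]#[O+:8]`. The carbon-oxygen bond C2-O8 is a double bond in the reactant and a triple bond in carbon monoxide, where the carbon bears a formal negative charge and the oxygen a formal positive charge. In the remaining chain, C9-C5 rises to a double bond, C3-C7 rises to a double bond, and C5-C3 drops to a single bond. The product `[CH2:7]=[C:3]([C:5](=[CH2:9])c1ccccc1)C(=O)OC` is open-chain, with four of the five ring atoms in its diene unit and with C7 and C9 as terminal methylene groups. Counted from the reactant at its lowest located minimum: electronic energies, gas phase, geometries from B3LYP-D3(BJ)/def2-SVP throughout. +1.9 kcal/mol: by so much this step's barrier moves from M06-2X/def2-TZVP, 53.1 kcal/mol, to ωB97M-V/def2-TZVP, 55.0 kcal/mol. Its class, 378 steps computed alike, has a median of +2.4 kcal/mol for that change, with eight of ten from +2.0 kcal/mol to +2.7 kcal/mol: this step lies under the lower end of that span. Add the class's median to a barrier at M06-2X/def2-TZVP: in eight of ten or more of these steps the sum lay within 0.4 kcal/mol of the barrier at ωB97M-V/def2-TZVP; on a next step of the class allow for as much. This step's own sum, 55.5 kcal/mol, misses its barrier at ωB97M-V/def2-TZVP by 0.5 kcal/mol: more than the allowance.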